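`C/[N+:6]([O-:8])=[CH:2]/c1cccc(C#N)c1.FC(F)[C:3]#[CH:9]`

What does exchanging the difluoromethyl group on C3 for a cyanomethyl group do to this ring closure, from the barrier to the end of the step?

Both reactions start from the same molecule, `C/[N+:6]([O-:8])=[CH:2]/c1cccc(C#N)c1`, and both join it to a terminal alkyne through the same atoms. The difluoromethyl member is drawn as `C/[N+:6]([O-:8])=[CH:2]/c1cccc(C#N)c1.FC(F)[C:3]#[CH:9]>>C[N:6]1[O:8][CH:9]=[C:3](C(F)F)[C@H:2]1c1cccc(C#N)c1`, and the cyanomethyl member as `C/[N+:6]([O-:8])=[CH:2]/c1cccc(C#N)c1.N#CC[C:3]#[CH:9]>>C[N:6]1[O:8][CH:9]=[C:3](CC#N)[C@H:2]1c1cccc(C#N)c1`. In each, C2-C3 forms, O8-C9 forms, and a ring of five atoms, N6, O8, C9, C3 and C2, closes. C2-N6 drops to a single bond, and C3-C9 is drawn as a double bond in the product. The benzene ring on C2 with its cyano group, the methyl group on N6 and the hydrogen on C9 are common to both.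

The one change sits on C3: a difluoromethyl group in `[CH:9]#[C:3]C(F)F`, a cyanomethyl group in `[CH:9]#[C:3]CC#N`. C3 takes on a new bond in this step, and the changed group stands directly on that atom.

Three things are open. Does a change on a reacting atom reach the barrier, and in which direction? Does C2-C3, the new bond at the substituted carbon, stand at a different point from O8-C9 in either member? Where does each step end?

For the energies, unless the sentence names something else, read every energy as electronic energy at ωB97M-V/def2-TZVP on geometries from B3LYP-D3(BJ)/def2-SVP in the gas phase and every barrier as measured from the separated molecules. In the calculation, from the difluoromethyl member to the cyanomethyl member the barrier in electronic energy above the separated molecules at ωB97M-V/def2-TZVP//B3LYP-D3(BJ)/def2-SVP in the gas phase goes up by 1.9 kcal/mol, from 10.7 kcal/mol to 12.6 kcal/mol.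

Now the transition states, bond by bond, where bond orders are Wiberg bond orders in the IAO basis, at B3LYP-D3(BJ)/def2-SVP. The bond to ask about is C2-C3, on the carbon that carries the change, and beside it O8-C9 at the other end of the alkyne. At the transition state of the difluoromethyl member, O8-C9 and C2-C3 are about equally far along, and O8-C9 and C2-C3 are about equally far along at the transition state of the cyanomethyl member. Where on the path do the two saddle points lie? The transition state is early in both members. Set side by side, the two members are about the same in the C2-C3 distance, the O8-C9 distance, the mean share of their change in bond order that the two forming bonds have made and the synchronicity, all at the transition state.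

Where does each step end? The reaction energy in electronic energy between the separate, relaxed molecules of the two sides at ωB97M-V/def2-TZVP//B3LYP-D3(BJ)/def2-SVP in the gas phase for the difluoromethyl member, -52.0 kcal/mol, is lower than that for the cyanomethyl member, -50.1 kcal/mol.

One question remains: what do the two barriers come to at the level of the geometries themselves? The barrier in electronic energy above the separated molecules at B3LYP-D3(BJ)/def2-SVP in the gas phase for the cyanomethyl member, 8.2 kcal/mol, is higher than that for the difluoromethyl member, 6.1 kcal/mol.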